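A: The bonds to make and break stand in `C[BH-:9](C)[O+:6]=[C:1](C1CC1)C1CC1>>C[B:9](C)[O:6][CH:1](C1CC1)C1CC1`: H9-C1 forms and B9-H9 breaks.

B: What does each reacting atom hold on the left?

A: B9 carries two methyl groups, H9 and O6, four bonds in all, and it bears a formal minus. O6 is bonded singly to B9 and doubly to C1, and it bears a formal plus. C1 holds O6 and two cyclopropyl rings, each of them three-membered.

B: And on the right?

A: B9 has lost H9 and keeps its two methyl groups and O6, three bonds in all, with no formal charge. O6 is bonded singly to B9 and singly to C1, also with no formal charge. C1 now holds the former H9, O6 and both rings, four single bonds.

B: So C1-O6 drops to a single bond. What of B9-O6?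

A: It is drawn single on both sides, so the drawing alone is silent on any change there.

B: Does anything join the molecule or leave it?

A: Nothing does. One species stands on each side, and the two are isomers. H9 starts on one end of the chain B9, O6, C1 and finishes on the other end.

B: And the methyl groups and the rings?

A: Their own bonds are the same on both sides, as drawn.

B: How high is the barrier for that passage of H9?

A: Energies are electronic, at B3LYP-D3(BJ)/def2-SVP; the barrier is counted from the minimum at the reactant end of the path; each number in a solvent rests on single points at the gas-phase geometries and is set against the gas phase; 0.5 kcal/mol or less counts as about the same. The calculation finds for this step a barrier of 15.6 kcal/mol in the gas phase.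

B: With the conductor-like model, acetonitrile raises the barrier by 2.2 kcal/mol; toluene raises it by 1.2 kcal/mol.

A: With SMD, acetonitrile raises the barrier by 2.9 kcal/mol; toluene raises it by 1.7 kcal/mol.

B: Between the conductor-like model and SMD the barrier differs most for acetonitrile: by 0.7 kcal/mol, SMD's being the higher.

A: The charges are IAO charges. The named atoms are B9, the boron; O6, the oxygen; C1, the carbon bearing both cyclopropyl rings; and H9, the hydrogen drawn on boron on the left; at them H9-C1 forms, B9-H9 breaks and C1-O6 drops to a single bond. Signs aside, the named atoms bear 0.21 e more charge at the transition state than at the reactant end of the path. Take 100 steps computed alike whose named atoms bear over 0.10 e more charge, signs aside, at the transition state: acetonitrile in the conductor-like model lowers the barrier in 62 of them, leaves it about the same in 21 and raises it in 17; this step is among the 17 with the higher barrier; in SMD acetonitrile raises this step's barrier.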